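`Clc1ccc([N:3]=[N+:5]=[N-:8])cc1.CCO[C:6](C)=[CH2:4]`

Let us start at the board with what the drawing alone tells us. On the azide, N3 carries the chlorophenyl ring, N5 bears the formal positive charge and N8 is the terminal nitrogen with the formal negative charge. On the alkene, C6 carries the ethoxy group and a methyl group, and C4 is a methylene end. Here is the step as drawn: `Clc1ccc([N:3]=[N+:5]=[N-:8])cc1.CCO[C:6](C)=[CH2:4]>>CCO[C@:6]1(C)[N:8]=[N:5][N:3](c2ccc(Cl)cc2)[CH2:4]1`. The step drawn here, read from left to right, is a 1,3-dipolar cycloaddition of an azide to an alkene. Two bonds form, N3-C4 and N8-C6. C4-C6 drops to a single bond, and so does N3-N5. The product holds a ring of five atoms.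

How high is the barrier at this one saddle point? Does it stay a single number when we change the kind of energy, or when we change the level on the same geometries?

We fix our convention now: here the level is ωB97M-V/def2-TZVP//B3LYP-D3(BJ)/def2-SVP in the gas phase, energies are told in electronic energy and a barrier is measured from the separated molecules, save where something else is named. On that footing, the calculation gives a barrier of 26.5 kcal/mol in electronic energy above the separated molecules at ωB97M-V/def2-TZVP//B3LYP-D3(BJ)/def2-SVP in the gas phase. Now we walk through the kinds of energy. With zero-point energy included, we have a barrier of 27.2 kcal/mol in electronic energy with zero-point energy above the separated molecules at ωB97M-V/def2-TZVP//B3LYP-D3(BJ)/def2-SVP in the gas phase. Enthalpy is the next kind, and the saddle point stands at a barrier of 26.9 kcal/mol in enthalpy above the separated molecules at ωB97M-V/def2-TZVP//B3LYP-D3(BJ)/def2-SVP in the gas phase. Free energy brings us to a barrier of 39.6 kcal/mol in free energy (harmonic, 1 atm) above the separated molecules at ωB97M-V/def2-TZVP//B3LYP-D3(BJ)/def2-SVP in the gas phase. The treatment of the low modes is the next choice, and here we find a barrier of 41.0 kcal/mol in free energy (low modes after Grimme, 1 atm) above the separated molecules at ωB97M-V/def2-TZVP//B3LYP-D3(BJ)/def2-SVP in the gas phase.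

The standard state of a dissolved species is a fixed reference concentration, unit molarity, at which its free energy is quoted, and it takes the place of a reference pressure. With that reference, the harmonic treatment yields a barrier of 37.7 kcal/mol in free energy (harmonic, 1 M) above the separated molecules at ωB97M-V/def2-TZVP//B3LYP-D3(BJ)/def2-SVP in the gas phase. The low-mode treatment yields a barrier of 39.1 kcal/mol in free energy (low modes after Grimme, 1 M) above the separated molecules at ωB97M-V/def2-TZVP//B3LYP-D3(BJ)/def2-SVP in the gas phase.

Side by side, the barrier in electronic energy above the separated molecules in the gas phase, always with the saddle point and the minima on both sides as optimised at B3LYP-D3(BJ)/def2-SVP, comes to 19.5 kcal/mol at B3LYP-D3(BJ)/def2-SVP, 17.6 kcal/mol at B3LYP-D3(BJ)/6-31G(d), 29.1 kcal/mol at M06-2X/def2-TZVP, 25.3 kcal/mol at ωB97X-D/6-311+G(d,p) and 26.5 kcal/mol at ωB97M-V/def2-TZVP. Taking the levels in turn, set against B3LYP-D3(BJ)/def2-SVP, B3LYP-D3(BJ)/6-31G(d)//B3LYP-D3(BJ)/def2-SVP lowers the barrier, counted from the separated molecules, by 1.9 kcal/mol; both barriers are in electronic energy in the gas phase. Next, set against B3LYP-D3(BJ)/def2-SVP, M06-2X/def2-TZVP//B3LYP-D3(BJ)/def2-SVP raises the barrier, counted from the separated molecules, by 9.6 kcal/mol; both barriers are in electronic energy in the gas phase. And finally, set against B3LYP-D3(BJ)/def2-SVP, ωB97X-D/6-311+G(d,p)//B3LYP-D3(BJ)/def2-SVP raises the barrier, counted from the separated molecules, by 5.8 kcal/mol; both barriers are in electronic energy in the gas phase.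

Where does the step lead? The step shows a -21.3 kcal/mol reaction energy in electronic energy between the minima at the two ends of the path at B3LYP-D3(BJ)/def2-SVP in the gas phase. It also shows a -27.1 kcal/mol reaction energy in electronic energy between the minima at the two ends of the path at ωB97M-V/def2-TZVP//B3LYP-D3(BJ)/def2-SVP in the gas phase.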